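`CC(=O)C[N:7](C)[CH:6](C)[OH:3]`

Start at C6, everyone. You see four groups on it: a methyl group, the hydroxyl oxygen O3, the hydrogen H6 and the nitrogen N7. Now move to N7. Besides C6 it carries a methyl group and a methylene, and that methylene leads on to a ketone. Here is the reaction as drawn: `CC(=O)C[N:7](C)[CH:6](C)[OH:3]>>[H]/[O+:3]=[C-:6]\C.CC(=O)C[NH:7]C`.

What does the right-hand side tell you? One molecule has become two. The first, `[H]/[O+:3]=[C-:6]\C`, keeps C6 with its methyl group and O3, and it is drawn with a formal plus charge on O3 and a formal minus charge on C6. The second, the amine `C[NH:7]CC(C)=O`, keeps N7 with its methyl group and its methylene, and it now holds the former H6. So one bond forms and two break: N7-H6 forms, while C6-H6 and C6-N7 break. C6-O3 rises to a double bond as drawn.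

What should you expect from these structures alone? The forecaster reasoned that this step is the reverse of a carbene inserting into a nitrogen-hydrogen bond of an amine. It reasoned that such insertions are very favourable, so the forward direction should be strongly uphill. The forecaster judged that the methyl and hydroxyl groups on C6 would stabilise the carbene centre only in part. The ketone should give no help, since a methylene would separate it from N7. The reverse insertion should have almost no barrier, so the forward barrier was expected to lie close to the reaction energy plus a small increment.

And the sequence of events? The forecaster pictured the reverse insertion as the nitrogen lone pair bonding to the empty carbene orbital and the carbene carbon only then taking the hydrogen. The forward path should therefore run the other way. H6 should begin to shift toward N7 with C6-N7 still largely intact. That bond should lengthen and break only after the hydrogen has moved. The transition state should then be late, with the hydrogen largely transferred and C6-N7 stretched. The forecaster concluded that this strong mismatch would give a path in two stages through one saddle.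

Now let us walk the path. For the energies, barriers are counted from the minimum at the reactant end of the path; unless something else is named they are given in electronic energy, in the gas phase, at B3LYP-D3(BJ)/def2-SVP. For the bonds, bond orders are Wiberg bond orders in the IAO basis and charges are IAO charges. You have three bonds to keep your eye on, N7-H6, C6-H6 and C6-N7, and each point we stop at gives all three.

Stop the molecule on the climb and you find that at 25% of the stretch of the path in which the bonds change the electronic energy at B3LYP-D3(BJ)/def2-SVP in the gas phase is 35.5 kcal/mol above the minimum at the reactant end of the path, with N7-H6 at 2.26 Å (bond order 0.00), C6-H6 at 1.11 Å (0.93), C6-N7 at 2.02 Å (0.71). The guess that C6-N7 would lengthen only after the hydrogen has moved does not hold: the bond is already stretched here, with H6 still on C6.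

Where does the transition state lie? The transition state comes at 61% of the stretch of the path in which the bonds change. What do the three bonds look like at that saddle? At 61% of the stretch of the path in which the bonds change the electronic energy at B3LYP-D3(BJ)/def2-SVP in the gas phase is 71.9 kcal/mol above the minimum at the reactant end of the path, with N7-H6 at 1.29 Å (bond order 0.37), C6-H6 at 1.26 Å (0.55), C6-N7 at 2.23 Å (0.49). The blind forecast that the transition state would be late does not hold: judged by how far the bond changes have come, the transition state is central.

How high is this saddle? The calculation gives a 71.9 kcal/mol barrier in electronic energy above the minimum at the reactant end of the path at B3LYP-D3(BJ)/def2-SVP in the gas phase. Beside it stands a 77.7 kcal/mol barrier in electronic energy above the minimum at the reactant end of the path at ωB97M-V/def2-TZVP//B3LYP-D3(BJ)/def2-SVP in the gas phase. On the height of the saddle, the blind forecast of 68.0 kcal/mol for the barrier in electronic energy above the minimum at the reactant end of the path at B3LYP-D3(BJ)/def2-SVP in the gas phase lies 3.9 kcal/mol under the calculated value.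

Do the bonds change together or one after the other? Take each bond in turn: C6-N7 reaches half of its change at 58% of the stretch of the path in which the bonds change, N7-H6 reaches half of its change at 62% of that stretch, and C6-H6 reaches half of its change at 62% of that stretch. As to the sequence, the blind forecast that N7-H6 would change before C6-N7 along the path stays open: the calculation does not settle it. The forecast that the path would run in two stages does not hold: the path runs in one stage.

Now go on over the saddle and look at the same three bonds once more. At the next stop, at 76% of the stretch of the path in which the bonds change the electronic energy at B3LYP-D3(BJ)/def2-SVP in the gas phase is 66.9 kcal/mol above the minimum at the reactant end of the path, with N7-H6 at 1.04 Å (bond order 0.71), C6-H6 at 1.61 Å (0.19), C6-N7 at 2.35 Å (0.25).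

At 76% of that stretch the path is not yet at its end: the energy there lies 6.4 kcal/mol above the minimum at the product end of the path. The calculation closes with a reaction energy in electronic energy between the minima at the two ends of the path at B3LYP-D3(BJ)/def2-SVP in the gas phase that comes to 60.5 kcal/mol. At this level, and counted from the minimum at the product end, the reverse insertion has a higher barrier than the forecaster's guess of almost none.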